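The opening thought on seeing `C/[N+:3]([CH2-:5])=[CH:1]\C.CC(C)[C:4]#[CH:7]>>CC(C)[C:4]1=[CH:7][CH2:5][N:3](C)[C@@H:1]1C` concerns the two ends of the unit C1, N3, C5 and the triple bond joining C4 and C7. The step drawn here, read from left to right, is a 1,3-dipolar cycloaddition of an azomethine ylide to an alkyne. Partner A is `[CH2-:5]/[N+:3](C)=[CH:1]/C`, which bears C1, N3 and C5, and partner B is `[CH:7]#[C:4]C(C)C`, which bears C4 and C7. Partner A is drawn with a positive charge on N3 and a negative charge on C5. C1 carries a methyl group and one hydrogen, N3 carries a methyl group, and C5 is a methylene end. C4 carries an isopropyl group, and C7 is the terminal carbon with its hydrogen. Two bonds form, C1-C4 and C5-C7. Closing them makes a ring of five atoms with N3 in it, the C1-N3 double bond becomes a single bond, and the product is drawn with a double bond between C4 and C7.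

From these structures alone, the forecaster reasoned that the ylide should act as a strong nucleophilic dipole with a small frontier-orbital gap to alkynes. The forecaster reasoned that the barrier should be kept down for that reason. The forecaster argued that an alkyne with only an alkyl group should raise the barrier relative to an electron-poor partner. The forecaster concluded that these two influences would lead to one figure for the barrier. The lengths were a separate question. The forecaster judged the meeting of the methyl-bearing C1 with the isopropyl-bearing C4 to be the hindered pairing. It expected that pairing to stretch C1-C4 at the transition state beyond C5-C7. The forecaster assumed that forming bonds in this family of transition states would lie within one narrow range of lengths, with a separate value inside that range for each of the two bonds. For the look of the transition state, the forecaster reasoned that turning a dipole and an alkyne into a ring with two new bonds should release a great deal of energy. The forecaster concluded that the transition state should be early, with the bonds still distant from their final lengths.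

The path has a single stage, and its saddle point carries a single imaginary frequency of 240i cm-1. The reacting atoms form a ring of five atoms there. The optimised structure shows C1-C4 at 2.60 Å at the transition state. The forecast of 2.32 Å for C1-C4 is 0.28 Å shorter than the calculated value. The other forming bond has C5-C7 at 2.54 Å. The forecast of 2.22 Å for C5-C7 is 0.32 Å shorter than the calculated value. Set side by side, C1-C4 at the transition state, 2.60 Å, is longer than C5-C7, 2.54 Å. In the finished ring the calculation has C1-C4 at 1.53 Å at the product end of the path and C5-C7 at 1.51 Å. The motion across the saddle point involves both forming bonds: C1-C4 makes up 41% of the stretching of the two forming bonds in the imaginary mode, and C5-C7 makes up 59% of the stretching of the two forming bonds in the imaginary mode.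

The frontier orbitals of the separate partners come next. Partner A has the HOMO of partner A at -3.9 eV at B3LYP-D3(BJ)/def2-SVP and the LUMO of partner A at 0.1 eV at B3LYP-D3(BJ)/def2-SVP. Partner B has the HOMO of partner B at -7.3 eV at B3LYP-D3(BJ)/def2-SVP and the LUMO of partner B at 1.0 eV at B3LYP-D3(BJ)/def2-SVP. Pairing these orbitals across the two molecules, the gap from the HOMO of partner B to the LUMO of partner A at B3LYP-D3(BJ)/def2-SVP, 7.4 eV, is larger than the gap from the HOMO of partner A to the LUMO of partner B at B3LYP-D3(BJ)/def2-SVP, 4.9 eV.

Turning to charge and bonding, by bond order is meant the Wiberg bond order in the IAO basis, by charge the IAO charge, at B3LYP-D3(BJ)/def2-SVP. Partner A has given up 0.12 e of charge at the transition state, and partner B has taken up 0.12 e of charge at the transition state. At C1 the path runs from a charge of -0.20 e on C1 at the reactant end of the path to a charge of -0.15 e on C1 at the transition state. The methylene end C5 goes from a charge of -0.39 e on C5 at the reactant end of the path to a charge of -0.32 e on C5 at the transition state. On the alkyne, C4 goes from a charge of -0.04 e on C4 at the reactant end of the path to a charge of -0.08 e on C4 at the transition state. The terminal carbon C7 runs from a charge of -0.25 e on C7 at the reactant end of the path to a charge of -0.27 e on C7 at the transition state.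

The forming bonds stand at a C1-C4 bond order of 0.16 and a C5-C7 bond order of 0.19. Within partner A the saddle point has a C1-N3 bond order of 1.34 and a C5-N3 bond order of 1.33. Within partner B it has a C4-C7 bond order of 2.68. C1-C4 has covered 15% of the way to its product bond order, and C5-C7 has covered 17% of the way to its product bond order. On average the two forming bonds stand at 16% of their change in bond order. C5-C7 and C1-C4 are about equally far along at the transition state. As for the position of the saddle point on the path, the blind forecast that the transition state would be early holds: the transition state is early.

The energies remain. Here energies are given in electronic energy at ωB97X-D/def2-TZVP//B3LYP-D3(BJ)/def2-SVP in the gas phase and a barrier is counted from the separated molecules, unless something else is named. Reshaping the first molecule takes 3.4 kcal/mol of electronic energy to distort partner A into its transition-state shape at B3LYP-D3(BJ)/def2-SVP in the gas phase. The second molecule takes 5.3 kcal/mol of electronic energy to distort partner B into its transition-state shape at B3LYP-D3(BJ)/def2-SVP in the gas phase. Opposite these costs stands an electronic interaction energy of -11.8 kcal/mol between the two distorted partners at the transition state at B3LYP-D3(BJ)/def2-SVP in the gas phase. Across the whole step the calculation has a reaction energy of -91.0 kcal/mol in electronic energy between the separate, relaxed molecules of the two sides at ωB97X-D/def2-TZVP//B3LYP-D3(BJ)/def2-SVP in the gas phase. The climb from the encounter of the partners comes out as a barrier of 4.6 kcal/mol in electronic energy above the complex of the two partners at ωB97X-D/def2-TZVP//B3LYP-D3(BJ)/def2-SVP in the gas phase. The height that closes the account is a barrier of 0.0 kcal/mol in electronic energy above the separated molecules at ωB97X-D/def2-TZVP//B3LYP-D3(BJ)/def2-SVP in the gas phase. The blind forecast of 13.0 kcal/mol for the barrier in electronic energy above the separated molecules at ωB97X-D/def2-TZVP//B3LYP-D3(BJ)/def2-SVP in the gas phase lies 13.0 kcal/mol over the calculated value.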